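Let us start with what the forecaster could see, and what it could not. It had the structures, the bonds that change, the level, the medium and the question; it had none of the numbers of the calculation. You stand in the same place for the moment. Here is the step as drawn: `CO[C:2](=O)[C@:7]1(C)[CH:4]=[CH:9][C:1](CC#N)=[CH:6]1>>CO[C:2](=O)[C@H:4]1[C:7](C)=[CH:6][C:1](CC#N)=[CH:9]1`. As drawn, from left to right, this step is a [1,5]-sigmatropic shift of an acyl group around a cyclopentadiene ring.

What can you read off the drawing? The ring has five atoms: C7, C4, C9, C1 and C6. C7 is the quaternary ring carbon, and it bears the methyl group and the ester group, whose carbonyl carbon is C2. C1 bears the cyanomethyl group. In the reactant the ring double bonds are C4-C9 and C1-C6. Which bonds must change? C2-C7 breaks and C2-C4 forms, so the ester group moves to the neighbouring ring carbon. In the same step C4-C9 and C1-C6 each drop to a single bond, while C7-C6 and C9-C1 each rise to a double bond. The product carries the methyl group on a doubly bonded ring carbon and the ester group on C4, which keeps its hydrogen.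

Now reason as the forecaster did. How hard should this move be? The forecaster reasoned that the carbonyl carbon would offer an empty pi-type orbital to the ring. It argued that this orbital could accept electron density from the ring in a bridged geometry. That help should bring the barrier below what a hydrogen or an alkyl group would need on the same ring.

What about the two bonds to C2? The forecaster pictured a bridged transition state with C2 bound partially to both C7 and C4. It expected both bonds to stay rather long, because the contact should run largely through the pi face of the carbonyl. And the place of the transition state on the path? The forecaster expected the product to lie somewhat below the reactant. It reasoned that a mildly exothermic step of this kind would give a roughly symmetric but early transition state. It expected C2-C7 to be somewhat shorter than C2-C4 at that point.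

Now the calculation, one item at a time. Take the bond that must go. The calculation starts with C2-C7 measuring 1.53 Å at the reactant end of the path. Next comes C2-C7 measuring 1.90 Å at the transition state. The forecast of 2.12 Å for C2-C7 came out 0.22 Å too long.

Turn to the bond that must form. On the side of C4 the structure shows C2-C4 measuring 1.90 Å. The forecast of 2.22 Å for C2-C4 came out 0.32 Å too long. C2-C4 at the transition state, 1.90 Å, and C2-C7, 1.90 Å, are about the same. The path then brings C2-C4 measuring 1.52 Å at the product end of the path.

Next the bonding itself: bond orders are Wiberg bond orders in the IAO basis and charges are IAO charges, at B3LYP-D3(BJ)/def2-SVP. What do the two bonds to C2 carry? The computed structure has a C2-C4 bond order of 0.42 at the transition state and a C2-C7 bond order of 0.43. Around the ring you find a C7-C6 bond order of 1.32 and a C9-C1 bond order of 1.40. Beside them stand a C4-C9 bond order of 1.36 and a C1-C6 bond order of 1.43. How far have the two bonds to C2 come? C2-C4 stands at 44% of its change in bond order, and C2-C7 stands at 54% of its change in bond order. On average the two forming and breaking bonds stand at 49% of their change in bond order. Along the path the bonds change in one stage. Where does all this place the transition state on the path? The blind forecast that the transition state would be early does not hold: the transition state is central.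

Now the charges, atom by atom. On the migrating carbon you read 0.52 e on C2 at the reactant end of the path and then 0.51 e on C2 at the transition state. The ring carbon it leaves gives -0.01 e on C7 at the reactant end of the path and then 0.02 e on C7 at the transition state. The ring carbon it reaches gives -0.14 e on C4 at the reactant end of the path and then -0.14 e on C4 at the transition state.

How high is the climb? Unless something else is named, barriers are counted from the reactant at its lowest located minimum and given in electronic energy, in the gas phase, at ωB97M-V/def2-TZVP//B3LYP-D3(BJ)/def2-SVP. Does the medium move it? In the calculation, the barrier, counted from the reactant at its lowest located minimum, moves by 0.1 kcal/mol on the way from the gas phase into the SMD (solvation model based on density) continuum model of acetonitrile, at B3LYP-D3(BJ)/def2-SVP, in electronic energy: the two values count as about the same. Beside that, the barrier, counted from the reactant at its lowest located minimum, moves by 0.1 kcal/mol on the way from the gas phase into the SMD (solvation model based on density) continuum model of toluene, at B3LYP-D3(BJ)/def2-SVP, in electronic energy: the two values count as about the same. The barrier in electronic energy above the reactant at its lowest located minimum in the gas phase, always with the saddle point and the minima on both sides as optimised at B3LYP-D3(BJ)/def2-SVP, comes to 27.7 kcal/mol at B3LYP-D3(BJ)/def2-SVP, 28.1 kcal/mol at B3LYP-D3(BJ)/6-31G(d), 30.3 kcal/mol at ωB97X-D/6-311+G(d,p), 29.9 kcal/mol at ωB97X-D/def2-TZVP and 30.3 kcal/mol at ωB97M-V/def2-TZVP. The blind forecast of 25.0 kcal/mol for the barrier in electronic energy above the reactant at its lowest located minimum at ωB97M-V/def2-TZVP//B3LYP-D3(BJ)/def2-SVP in the gas phase came out 5.3 kcal/mol too low.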